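`[BH3-:5][NH3+:4].C[C:2](CC1OCCO1)=[O:7]>>[BH2:5][NH2:4].C[C@@H:2](CC1OCCO1)[OH:7]`

`[BH3-:5][NH3+:4].COC(=O)OC[C:2](C)=[O:7]>>[BH2:5][NH2:4].COC(=O)OC[C@@H:2](C)[OH:7]`

The pair shown is made of two reactions of a single class: from left to right as drawn, a transfer of two hydrogens from an amine borane to a carbonyl group each time.

The single change between the two structures lies in the group on one methylene carbon of the ketone: in the 1,3-dioxolan-2-yl member this carbon bears a five-membered ring with two oxygen atoms, joined through the ring carbon between them, and in the methoxycarbonyloxy member it bears an oxygen atom linked to a carbonyl carbon that also carries a methoxy group. In both members, the left-hand side holds the amine borane, with H4 on N4 and H5 on B5, and the ketone, with C2 doubly bonded to O7. The right-hand side holds an alcohol and a neutral molecule with two hydrogens on B5 and two on N4. H4-O7 and H5-C2 are the two bonds that the right-hand side has and the left-hand side lacks. H4-N4 and B5-H5 are gone, and C2-O7 drops to a single bond. The formal charges on B5 and N4 are absent on the right-hand side. The methylene carbon that bears the changed group is bonded to C2 on both sides, which places the group next to an atom whose bonds change, and on none of those atoms itself.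

Neither the kind of energy nor the level changes: each number is an electronic reaction energy at B3LYP-D3(BJ)/def2-SVP; two reaction energies within 1.0 kcal/mol of each other are too close to call; otherwise the more negative one is named as the lower; either member's reaction energy is a difference between the separate, relaxed molecules of the two sides: right-hand side less left-hand side; in the solvent model no structure is relaxed again: reactants and products stand as optimised in the gas phase.

Taken in the gas phase, the reaction energy is -21.0 kcal/mol in the 1,3-dioxolan-2-yl member's case and -22.1 kcal/mol in the methoxycarbonyloxy member's; the two differ by 1.1 kcal/mol, with the methoxycarbonyloxy member the lower.

The reaction energies in a conductor-like polarizable continuum model of acetonitrile are -9.5 kcal/mol (the 1,3-dioxolan-2-yl member) and -10.6 kcal/mol (the methoxycarbonyloxy member); the two differ by 1.1 kcal/mol, with the methoxycarbonyloxy member the lower.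

The difference, the methoxycarbonyloxy member's reaction energy less the 1,3-dioxolan-2-yl member's, is what a formal exchange would cost or give: the methoxycarbonyloxy member's reaction forwards together with the 1,3-dioxolan-2-yl member's backwards.

The step from the gas phase to the conductor-like model of acetonitrile changes the reaction energy of the 1,3-dioxolan-2-yl member by +11.5 kcal/mol and that of the methoxycarbonyloxy member by +11.5 kcal/mol; the difference is -1.1 kcal/mol both times: unchanged to the tenth.

The count for this class covers 271 pairs built from 249 reactions: the median sizes are 10.4 kcal/mol for the shift of a reaction energy and 0.6 kcal/mol for the change of a difference; in eight pairs out of ten the change stays at 1.3 kcal/mol or less; ranking is possible in the gas phase for 198 pairs: in the conductor-like model of acetonitrile the ranking comes out the same in 183, opposite in 1, too close to call in 14; this pair was itself counted.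

Given a further pair from this class, carry the difference in the gas phase over unchanged; eight times out of ten the difference in the conductor-like model of acetonitrile lies within 1.3 kcal/mol of that; in 183 of the 198 ranked pairs the lower member stays the same; single reaction energies are shifted at least twice as much, 10.4 kcal/mol against 0.6 kcal/mol in the median; the counts compare one setting with the other and give no verdict on the continuum model.

In this pair the difference is the same to the tenth at both settings, within the rule's 1.3 kcal/mol; in the gas phase as in the conductor-like model of acetonitrile, the lower reaction energy belongs to the methoxycarbonyloxy member.

How often such an estimate holds was counted on some computed cases of the class; for further cases it may hold less often.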